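What happens to the two hydrogens in this step, and how high is its barrier: `CC(C)(C)O[C@@:1](Oc1ccccc1)([N@@H+:2](Cc1ccccc1)C[C@]1(O)CO[C@H](CNC(=O)c2ccccc2Cl)[C@H]1O)[O-:10].c1cc[nH:8][c:7](=[O:9])c1>>CC(C)(C)O[C@@:1](Oc1ccccc1)([N:2](Cc1ccccc1)C[C@]1(O)CO[C@H](CNC(=O)c2ccccc2Cl)[C@H]1O)[OH:10].c1cc[n:8][c:7]([OH:9])c1`?

Begin with the bonds. O10-H8 and H2-O9 form; N2-H2 and N8-H8 break. That makes two new bonds to hydrogen and two lost, and in the drawing no bond between heavy atoms appears or disappears. In kind, the step is a proton relay by way of 2-pyridone which converts a zwitterionic tetrahedral adduct into the neutral form.

Now look at what sits around those atoms. In the substrate, N2 carries H2 and the positive charge, and also a benzyl group and a methylene group that ties it to a substituted ring. Its neighbour C1 carries O10, with the negative charge, along with a tert-butoxy group and a phenoxy group. In the pyridone, N8 carries H8, and the next atom in the ring, C7, carries O9 as a carbonyl oxygen. In the products each hydrogen has a new partner: the former H8 is on O10, a hydroxyl group on C1, and the former H2 is on O9, while N2 is a neutral amine nitrogen and N8 a ring nitrogen with no hydrogen.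

How long are the four bonds at the transition state, and which of each pair is the shorter? The two bonds that break show N2-H2 of length 1.05 Å at the reactant end and an N8-H8 distance of 1.04 Å at the path's start. Of these two, N8-H8 at the saddle, 1.29 Å, is longer than N2-H2, 1.24 Å. On the new bonds, O10-H8 at the saddle point, 1.19 Å, is shorter than H2-O9, 1.27 Å.

Wiberg bond orders were computed with GFN2-xTB. What do those orders say of the four bonds? The new ones show an O10-H8 bond order of 0.45 in the transition state and an H2-O9 bond order of 0.39. The old ones show an N2-H2 bond order of 0.49 and an N8-H8 bond order of 0.42. And the carbon-oxygen bonds at the two oxygens that take up a hydrogen? The computation returns a C1-O10 bond order of 1.14 and an O9-C7 bond order of 1.32.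

How high does the barrier lie, and where does the step finish? Barriers count from the starting minimum, in gas-phase free energy (Grimme's treatment of low modes, 1 atm and 298 K), if nothing else is said; at the start of the path the molecules form a single complex. The source of geometries and energies is OrbMol v2, a neural network potential. This step has a 4.2 kcal/mol barrier. It closes with a reaction energy of -0.4 kcal/mol, from one end of the path to the other, the products staying together as one complex. The path was followed from a single initial conformer. The potential was trained to match ωB97M-V/def2-TZVPD. To agree with DFT on like steps, the energy of the saddle point was lowered by three tenths of a kcal/mol.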